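Which bonds change, and between which atoms, when the sulfoxide below becomes two molecules? The groups on the reacting atoms can be read off the reaction as drawn: `C[S@@:1](=[O:3])[C@@:2](C)(CCc1ccco1)[CH3:4]>>C[S:1][OH:3].C[C:2](CCc1ccco1)=[CH2:4]`. The step drawn here, read from left to right, is a sulfoxide syn elimination.

In the reactant `C[S@@](=O)C(C)(C)CCc1ccco1`, S1 carries a methyl group, is drawn double-bonded to O3 and is bonded to C2. C2 has no hydrogen on it. It bears two methyl groups, one of which is C4, and a two-carbon chain that ends at a furan ring, attached at the ring carbon next to the ring oxygen. H4 is one of the three hydrogens on C4, and the atoms C4, C2 and S1 link it to O3.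

The product side holds two molecules. The first, `C[S:1][OH:3]`, is a sulfenic acid, in which O3 bears the former H4 and its bond to S1 is drawn single. The second, `[CH2:4]=[C:2](C)CCc1ccco1`, is an alkene whose double bond joins C2 to C4, and C4 is now a methylene end. H4-O3 is the new bond. H4-C4 breaks, and C2-S1 breaks. C4-C2 rises to a double bond. S1 is drawn as a stereocentre in the reactant; in the sulfenic acid it has two neighbours and is no stereocentre.

Everything here is at B3LYP-D3(BJ)/def2-SVP in the gas phase, the geometries and harmonic frequencies too; both reaction energies are taken between the separate, relaxed molecules of the two sides, the reactant side's energy being taken off the product side's; the class is one in which one molecule becomes two. In electronic energy the reaction energy is 13.8 kcal/mol, with zero-point energy 11.1 kcal/mol: this step's correction comes to -2.7 kcal/mol. The correction is a change in zero-point energy, the energy that every vibration keeps even at absolute zero: two molecules made from one have fewer vibrations together than the one had. Class aside, over 8,144 computed steps in which one molecule becomes two, none larger than 24 non-hydrogen atoms, the median correction is -3.8 kcal/mol, four in five from -5.0 kcal/mol to -2.4 kcal/mol; for a step whose class is not counted, that gives: electronic reaction energy less 3.8 kcal/mol, margin 1.4 kcal/mol. For the 93 steps counted in this class alone the correction has a median of -2.9 kcal/mol and spans -3.2 kcal/mol to -2.5 kcal/mol in four cases of five; the step told here stands inside that range. With the class known, take 2.9 kcal/mol off a further step's electronic reaction energy to get the one with zero-point energy, with a margin of 0.4 kcal/mol, that range's farthest reach from its median; the two margins come from how far the corrections scatter; the error of the level itself is in neither. Worked on this step, the rule by the count of molecules gives 10.0 kcal/mol; computed: 11.1 kcal/mol; 1.1 kcal/mol apart, inside the count's margin of 1.4 kcal/mol. The class's rule, worked likewise: 13.8 kcal/mol less 2.9 kcal/mol gives 10.9 kcal/mol, 0.2 kcal/mol from the computed 11.1 kcal/mol, inside the class's margin of 0.4 kcal/mol; the nearer estimate is the class's.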